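`COC(=O)C[N:3]=[C:6]=[N:9]C.C[C:4](=[O:7])[OH:1]`

Two carbodiimides meet acetic acid, and they differ only in the group on N3. The first reaction as drawn is `COC(=O)C[N:3]=[C:6]=[N:9]C.C[C:4](=[O:7])[OH:1]>>COC(=O)C[NH:3]/[C:6](=[N:9]/C)[O:7][C:4](C)=[O:1]`. C6 stands between two nitrogens, with a double bond to each. N9 carries a methyl group. N3 carries a methylene, and that methylene carries the ester group: this is the (methoxycarbonyl)methyl member. In the second carbodiimide, `CN=C=NCOC`, the same methylene carries a methoxy group: this is the methoxymethyl member. The acid is `C[C:4](=[O:7])[OH:1]`, with H1 on O1 and with O7 doubly bonded to C4.

Which bonds must change? In the drawing, N3-H1 forms, C6-O7 forms and O1-H1 breaks. The group that varies sits on N3, an atom that gains a bond, and a methylene stands between N3 and the part that differs.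

What should the change do to the barrier? From the structures one would expect the ester group to draw electron density from N3 through the methylene and so to make protonation there harder. The forecaster expected the carbonyl oxygen of the ester to hold the acid in the starting complex, and that this contact would be partly given up on the way to the transition state. The ether oxygen should draw less on N3, and its lone pair might offer a stabilising contact to the arriving proton. The forecaster concluded that the methoxymethyl member should have the lower barrier, and that the methylene between the group and N3 should keep the gap limited.

Barriers are counted from the complex of the two partners; unless something else is named they are given in electronic energy, in the gas phase, at ωB97M-V/def2-TZVP//B3LYP-D3(BJ)/def2-SVP. On the order of the two barriers, the blind forecast that the methoxymethyl member would have the lower barrier holds: the barrier in electronic energy above the complex of the two partners at ωB97M-V/def2-TZVP//B3LYP-D3(BJ)/def2-SVP in the gas phase for the (methoxycarbonyl)methyl member, 18.1 kcal/mol, is higher than that for the methoxymethyl member, 17.0 kcal/mol. As a difference, the barrier in electronic energy above the complex of the two partners at ωB97M-V/def2-TZVP//B3LYP-D3(BJ)/def2-SVP in the gas phase of the methoxymethyl member lies 1.1 kcal/mol below that of the (methoxycarbonyl)methyl member. The blind forecast of 1.5 kcal/mol for the gap by which the methoxymethyl member would lie below the other, both barriers taken in electronic energy above the complex of the two partners at ωB97M-V/def2-TZVP//B3LYP-D3(BJ)/def2-SVP in the gas phase, came out 0.4 kcal/mol too large, which counts as a hit.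

By bond order is meant the Wiberg bond order in the IAO basis, by charge the IAO charge, at B3LYP-D3(BJ)/def2-SVP. How far has each bond come at each transition state? The group stands on N3. The bond to ask about next is N3-H1, set beside C6-O7. N3-H1 is further along than C6-O7 at the transition state of the (methoxycarbonyl)methyl member, and at the transition state of the methoxymethyl member, C6-O7 is less advanced than N3-H1.

The partner of N3-H1 in the transfer of H1 is O1-H1. At the transition state of the (methoxycarbonyl)methyl member, O1-H1 and N3-H1 are about equally far along, and O1-H1 and N3-H1 are about equally far along at the transition state of the methoxymethyl member.

Then O1-H1 is set beside C6-O7. At the transition state of the (methoxycarbonyl)methyl member, C6-O7 is less advanced than O1-H1, and O1-H1 is further along than C6-O7 at the transition state of the methoxymethyl member.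

How do the two members compare, bond by bond and atom by atom? The two members are about the same in the share of its change in bond order that N3-H1 has made, the share of its change in bond order that C6-O7 has made, the share of its change in bond order that O1-H1 has made, the charge on N3, the charge on C6, the charge on O7, the charge on O1 and the charge on H1, all at the transition state.

Where on the path does the saddle point stand? The transition state is central in both members.

Where does the step end? The products are `C/N=C(/NCC(=O)OC)OC(C)=O` and `C/N=C(/NCOC)OC(C)=O`. The reaction energy in electronic energy between the minima at the two ends of the path at ωB97M-V/def2-TZVP//B3LYP-D3(BJ)/def2-SVP in the gas phase for the (methoxycarbonyl)methyl member, -8.7 kcal/mol, is lower than that for the methoxymethyl member, -6.8 kcal/mol.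

What do the energies of the optimised structures themselves say? For the ester-bearing carbodiimide the calculation has a barrier of 16.1 kcal/mol in electronic energy above the complex of the two partners at B3LYP-D3(BJ)/def2-SVP in the gas phase for the (methoxycarbonyl)methyl member. Beside it stands a barrier of 15.0 kcal/mol in electronic energy above the complex of the two partners at B3LYP-D3(BJ)/def2-SVP in the gas phase for the methoxymethyl member.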